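Every bond stays in place across this step, the amide, the piperidine ring, the benzyl group and the fluorophenyl ring included, and start and end carry one drawing: `O=C(NC1CCN(CC1)Cc1ccccc1)[CH2:7][C:5]1([CH2:3][CH2:6][CH2:2][CH2:4][CH2:1]1)[c:8]1ccc(cc1)F`. The six ring atoms run C5-C3-C6-C2-C4-C1 and return to C5, which carries methylene C7, leading to the amide and the benzyl piperidine, and also C8 of the fluorophenyl ring. What happens here is a cyclohexane ring passing out of its chair. In the chair, C7 on C5 is axial and C8 on C5 is equatorial. Whether this chair is the lower of the two was not computed. Behind coordinates and energies stands OrbMol v2, which is a neural network potential.

The forecaster began from the ring, whose atoms are all saturated carbons, and took the ordinary chair-to-twist-boat path as the baseline. The open question was how the quaternary centre C5 shifted that path. In the start, the forecaster saw C7 pressed against the axial hydrogens on C4 and C6, while the aryl group at C8 had to turn its plane away from C7, and so the chair already seemed somewhat strained. Moving C7 off the strict axial direction looked like relief, whereas flattening around C5 threatened to squeeze both substituents against the ring hydrogens and cancel part of that gain. The forecaster judged that a twist-boat could place C5 where neither substituent was truly axial, which pointed to a small lowering of both the crest and the end point. The amide arm and the benzyl piperidine were remote and seemed likely to follow along, adding only a minor contact with the fluorophenyl ring. The forecast therefore put the barrier a little below the parent value and the twist-boat a little below the parent's height above the start.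

From the chair the ring goes over to a twist-boat. The potential was built to copy ωB97M-V/def2-TZVPD. The ring's puckering amplitude reads 0.59 Å in the transition structure, against 0.56 Å in the chair and 0.75 Å in the twist-boat. The scale is gas-phase electronic energy, from the first minimum. The path crosses a 10.1 kcal/mol barrier. The path began from one starting conformer. The guess of 10.0 kcal/mol for the barrier came out 0.1 kcal/mol too low. The second minimum sits 6.7 kcal/mol above the first. The guess for the end minus the start, 5.0 kcal/mol, proved 1.7 kcal/mol too low. The calculation gives 3.4 kcal/mol for the reverse step. This is the first leg of a ring inversion; the way on to the other chair was not computed.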